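Which bonds are made and lost in the step `[CH:8]#[N+:3][CH2-:1].C/[CH:2]=[N:7]/C>>C[C@H:2]1[CH:8]=[N:3][CH2:1][N:7]1C`, and what does the drawing show at its reacting atoms? The molecule `[CH:8]#[N+:3][CH2-:1]` is a chain of three atoms, C8, N3 and C1: C8 is a terminal carbon with one hydrogen, N3 bears the formal positive charge, and C1, a methylene end, bears the formal negative charge. The molecule `C/[CH:2]=[N:7]/C` has its double bond between C2 and N7; C2 bears a methyl group and a hydrogen, and N7 bears a methyl group. As drawn, from left to right, this step is a 1,3-dipolar cycloaddition of a nitrile ylide to an imine. The product `C[C@H:2]1[CH:8]=[N:3][CH2:1][N:7]1C` is one neutral molecule with a ring of five atoms. Two bonds form: C8-C2 joins the terminal carbon of the ylide to the imine carbon, and C1-N7 joins the methylene end to the imine nitrogen. No pair of atoms bonded on the left is parted on the right. C2-N7 drops to a single bond. The triple bond of the ylide stands as a double bond in the product, and the formal charges on N3 and C1 are gone. C2 is a stereocentre in the product as drawn. Both reaction energies are taken between the separate, relaxed molecules of the two sides, the reactant side's energy being taken off the product side's; throughout this class two molecules become one; the geometries, the harmonic frequencies and the energies all come from one level, B3LYP-D3(BJ)/def2-SVP in the gas phase; free energies are for ideal gases at 298.15 K, each species at 1 atm. A correction of +19.0 kcal/mol leads from this step's reaction energy of -59.9 kcal/mol in electronic energy to -40.9 kcal/mol in free energy. Two molecules end as one, so free motion has turned into vibration: the entropy term alone comes to +14.3 kcal/mol; zero-point energy and thermal enthalpy make up the other +4.7 kcal/mol of the correction. For the 22,021 computed steps of whatever class in which two molecules become one, the largest with 28 non-hydrogen atoms, the middle one of the corrections is +18.1 kcal/mol; four in five stay between +16.1 kcal/mol and +19.7 kcal/mol; for a similar step of a class not counted here: add 18.1 kcal/mol to its electronic reaction energy; margin 2.0 kcal/mol. The margin is too narrow for some kinds of joining, though, whose correction is only about 15 kcal/mol. Narrowed to this class (45 counted steps) the median correction is +19.3 kcal/mol and four in five fall between +18.7 kcal/mol and +20.1 kcal/mol; the step told here stands inside that range. To estimate the reaction energy in free energy of a further step of this class, add 19.3 kcal/mol to its electronic reaction energy and allow 0.8 kcal/mol, that range's farthest reach from its median; the margins told here describe the correction's spread, not the reaction energy's accuracy. For this step the coarser estimate is -41.8 kcal/mol, the computed value -40.9 kcal/mol: 0.9 kcal/mol away, inside the coarser rule's margin of 2.0 kcal/mol. With the class's median instead, -59.9 kcal/mol plus 19.3 kcal/mol makes -40.6 kcal/mol, 0.3 kcal/mol away from the computed -40.9 kcal/mol, inside the class's margin of 0.8 kcal/mol; here the class's rule comes nearer.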